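The bonds to be made and broken are read off the labelled reaction `CC(C)[C:1]#[N+:7][O-:2].c1coc([C:6]#[N:5])n1>>CC(C)[c:1]1[n:7][o:2][c:6](-c2ncco2)[n:5]1`. The step drawn here, read from left to right, is a 1,3-dipolar cycloaddition of a nitrile oxide to a cyano group. Two bonds are new on the product side: C1-N5 and O2-C6. No bond between the labelled atoms is gone from that side. One reactant is a nitrile oxide, in which C1 is joined by a triple bond to N7; N7 bears a formal positive charge and is singly bonded to O2, which bears a formal negative charge. An isopropyl group sits on C1. The other reactant is a nitrile on an oxazole ring: C6 is joined by a triple bond to N5, and its remaining bond goes to the ring carbon that stands between the ring oxygen and the ring nitrogen. O2 and N5 are terminal atoms, each bonded to one partner. The product is an oxadiazole, a five-membered ring running through C1, N7, O2, C6 and N5, with no formal charge on any atom. C1-N7 and N5-C6, drawn as triple bonds in the reactants, stand as ring bonds in it. Reaction energies are differences between the separate, relaxed molecules of the two sides; the two levels differ in how the energy is computed, not in the structures: the geometries are those of B3LYP-D3(BJ)/def2-SVP; electronic energies in the gas phase are used throughout. This step's reaction energy reads -53.7 kcal/mol at B3LYP/def2-SVP and -58.3 kcal/mol at B3LYP-D3(BJ)/def2-SVP; that is a shift of -4.6 kcal/mol. Within the class, over 67 counted steps, the same change of level shifts the reaction energy by -4.4 kcal/mol in the median, by -5.0 kcal/mol to -3.7 kcal/mol in eight of ten; this step, not one of those counted, lies inside that span. With a further step of this class in hand, the estimate of the reaction energy at B3LYP-D3(BJ)/def2-SVP is the value at B3LYP/def2-SVP less 4.4 kcal/mol, usually to within 0.7 kcal/mol, as far as that span reaches from the median; the margin is on the shift between the two levels alone, not on how accurate either level is. For this step the rule yields -53.7 kcal/mol less 4.4 kcal/mol, that is -58.1 kcal/mol; the value computed at B3LYP-D3(BJ)/def2-SVP is -58.3 kcal/mol; the difference, 0.2 kcal/mol, is inside the margin; taken over unchanged, the value at B3LYP/def2-SVP would lie 4.6 kcal/mol from the one at B3LYP-D3(BJ)/def2-SVP.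

How often such an estimate holds was counted on some computed cases of the class; for further cases it may hold less often.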